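Exam question: in the step `C=CC(C)(C)c1[nH]c2ccc(C[C@H](OC(C)=O)[C:6](C)([CH3:4])[O:8][C:9](C)=[O:5])cc2c1C[C@@H]1NC(=O)[C@H](C)NC1=O>>C=CC(C)(C)c1[nH]c2ccc(C[C@H](OC(C)=O)[C:6](C)=[CH2:4])cc2c1C[C@@H]1NC(=O)[C@H](C)NC1=O.C[C:9](=[O:8])[OH:5]`, which bonds change, what does the transition state look like, and what is the barrier?

C6 carries four groups: the acetate oxygen O8, the methyl carbon C4, a second methyl group and a carbon that bears a further acetate group. C4 holds three hydrogens, H4 among them. O8 is bonded to C9, and C9 bears the carbonyl oxygen O5 and a methyl group. Does the oxygen that leaves C6 also take up H4? The labels answer this: O8 is lost from C6, and O5 carries the former H4 on the right-hand side. O5-H4 forms, while C6-O8 and C4-H4 break. C9-O5 turns into a single bond, O8-C9 turns into a double bond, and C6-C4 turns into a double bond. The rest of the drawn molecule, with its second acetate group, its vinyl group and its rings, keeps its bonds. Read left to right, the step is a loss of acetic acid from an acetate.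

C6-O8 and C4-H4 are the two bonds present on the left. The computed structures give a C6-O8 distance of 1.46 Å at the path's start and C4-H4 at 1.09 Å at the path's start. What are the three lengths at the saddle point? Optimised geometry gives 1.42 Å for O5-H4 and 2.21 Å for C6-O8 and 1.26 Å for C4-H4 in the transition structure. As a yardstick, the computation returns O5-H4 at 0.98 Å at the product end.

Here GFN2-xTB supplied the Wiberg bond orders. What bond orders go with these lengths? The three bonds that form or break carry a bond order of 0.29 for O5-H4 in the transition state, a bond order of 0.18 for C6-O8 and a bond order of 0.51 for C4-H4. Within the acetate unit the calculation returns a bond order of 1.39 for C9-O5 and a bond order of 1.53 for O8-C9. Between the two carbons stands a bond order of 1.40 for C6-C4.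

How high does the barrier lie, and where does the step finish? For the energies, numbers mean gas-phase electronic energy, counted from the starting minimum. Behind the energies and structures stands the neural network potential OrbMol v2. The potential imitates ωB97M-V/def2-TZVPD. A small network trained on like steps at the potential's target DFT level corrected the electronic energies. The step has a 46.7 kcal/mol barrier. It comes out with an energy of reaction of 11.0 kcal/mol, between the minima at either end, the products lying together as one complex. One starting conformer lies behind the barrier. The electronic energies contain no zero-point energy, and a hydrogen moves in this step.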